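Which atoms of this carbodiimide and this carboxylic acid end up bonded to each other, and what does each side of the step hold?

Look at the groups on the reacting atoms in `COC(=O)C[N:1]=[C:6]=[N:3]C.C[C:2](=[O:9])[OH:4]>>COC(=O)C[NH:1]/[C:6](=[N:3]/C)[O:9][C:2](C)=[O:4]`: N1 carries a methylene group bearing a methyl ester, N3 carries a methyl group, and C2 carries a methyl group as well. The step drawn here, read from left to right, is an addition of a carboxylic acid to a carbodiimide over a ring of six, giving the O-acylisourea.

The left side holds two molecules. The carbodiimide `C[N:3]=[C:6]=[N:1]CC(=O)OC` has C6 between N1 and N3, double-bonded to each of them. The acid `C[C:2](=[O:9])[OH:4]` has O9 double-bonded to C2 and O4 single-bonded to C2, with H4 on O4. The right side holds one molecule, the O-acylisourea `C/N=C(/NCC(=O)OC)OC(C)=O`.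

Now take the bonds one at a time. H4 passes from O4 to N1: O4-H4 breaks, and N1-H4 is a new bond. C6-O9 forms, joining the central carbon of the carbodiimide to the carbonyl oxygen of the acid. O9-C2 drops to a single bond, and C2-O4 rises to a double bond, which makes O4 the carbonyl oxygen of the product. N1-C6 drops to a single bond. In the product, C6 has three neighbours: N1, N3 and O9.

The energies are electronic, in the gas phase; by reaction energy is meant the difference between the separate, relaxed molecules of the two sides; both levels are run on one set of geometries, from B3LYP-D3(BJ)/def2-SVP. This step's reaction energy reads -21.0 kcal/mol at B3LYP-D3(BJ)/def2-SVP and -14.3 kcal/mol at B3LYP-D3(BJ)/def2-TZVP; that is a shift of +6.7 kcal/mol. Within the class, over 49 counted steps, the shift has its median at +6.5 kcal/mol; +6.1 kcal/mol to +7.3 kcal/mol holds eight of ten; this step, one of those counted, lies inside that span. Given a further step of the class, the estimate of the reaction energy at B3LYP-D3(BJ)/def2-TZVP is the value at B3LYP-D3(BJ)/def2-SVP plus 6.5 kcal/mol; 0.8 kcal/mol is the margin, that span's farthest reach from its median; the margin is on the shift between the two levels alone, not on how accurate either level is. Worked on this step, -21.0 kcal/mol plus 6.5 kcal/mol makes -14.5 kcal/mol; at B3LYP-D3(BJ)/def2-TZVP the calculation gives -14.3 kcal/mol; the two values lie 0.2 kcal/mol apart, inside the margin.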